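Bromo member: `O=[C:1]=[C:9](Br)Br.C[C:6]#[CH:7]>>C[C:6]1=[CH:7][C:9](Br)(Br)[C:1]1=O`. Propyl member: `CCC[C:9](CCC)=[C:1]=O.C[C:6]#[CH:7]>>CCC[C:9]1(CCC)[C:1](=O)[C:6](C)=[CH:7]1`.

One class holds both reactions shown: taken from left to right as drawn, either one is a [2+2] cycloaddition of a ketene with an alkyne to a cyclobutenone.

The single change between the two reactions lies on C9: the bromo member carries two bromine atoms there, the propyl member two propyl groups. On the left-hand side of each reaction stand two separate molecules: a ketene, in which C1 is doubly bonded to oxygen and to C9, and an alkyne, in which C6 and C7 are triply bonded, with a methyl group on C6 and a hydrogen on C7. On the right-hand side stands one molecule, a cyclobutenone with a four-membered carbon ring. Two bonds form, C9-C7 and C1-C6. C9-C1 drops to a single bond, and C6-C7 drops to a double bond; no pair of atoms bonded on the left-hand side is parted on the right-hand side. The varied groups sit directly on C9, an atom whose bonds change, on both sides: on the left-hand side it is the end carbon of the ketene, and on the right-hand side a ring carbon between C1 and C7. In the propyl member each group is bonded to C9 through one carbon, and its remaining two carbons lie beyond that atom.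

Which member has the lower, that is the more negative, reaction energy is said only for differences above 1.0 kcal/mol; neither the kind of energy nor the level changes: each number is an electronic reaction energy at B3LYP-D3(BJ)/def2-SVP; structures are not part of the comparison: reactants and products are the gas-phase ones in both media; a reaction energy is, for both members, the difference between the separate, relaxed molecules of the two sides, left-hand side subtracted from right-hand side. The bromo member has a reaction energy of -54.4 kcal/mol in the gas phase, the propyl member one of -43.7 kcal/mol; the two differ by 10.7 kcal/mol, with the bromo member the lower. The bromo member's reaction energy in a conductor-like polarizable continuum model of toluene amounts to -55.0 kcal/mol, the propyl member's to -43.3 kcal/mol, so that the bromo member lies 11.7 kcal/mol lower. The difference, the propyl member's reaction energy less the bromo member's, is what a formal exchange would cost or give: the propyl member's reaction forwards together with the bromo member's backwards. The shifts from the gas phase to the conductor-like model of toluene are -0.6 kcal/mol (the bromo member) and +0.4 kcal/mol (the propyl member); with its sign, the difference is +10.7 kcal/mol before and +11.7 kcal/mol after the change, 1.0 kcal/mol apart. The count for this class covers 63 pairs built from 55 reactions: one reaction energy shifts by 0.5 kcal/mol and a pair's difference by 0.3 kcal/mol (median sizes); in eight pairs out of ten the difference changes by 0.9 kcal/mol at most; for the 57 pairs that can be ranked in the gas phase, the ranking in the conductor-like model of toluene is the same in 54, reversed in none and too close to call in 3; that count includes this pair. For one more pair from the class, the difference in the gas phase serves as the estimate in the conductor-like model of toluene, to within 0.9 kcal/mol eight times out of ten; in 54 of the 57 ranked pairs the lower member stays the same; the 0.3 kcal/mol of a difference compares with 0.5 kcal/mol for a reaction energy on its own: larger, though not double; the 0.9 kcal/mol reflects how the differences scatter, not how accurate the continuum model is. For this pair the rule is off by 1.0 kcal/mol, a miss outside the 0.9 kcal/mol that covers eight pairs in ten; and the bromo member keeps the lower reaction energy from the gas phase to the conductor-like model of toluene.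

How often such an estimate holds was counted on some computed cases of the class; for further cases it may hold less often.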